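Here is the compound we talked about. `c1csc(NS(c2cc(F)c([O:3][c:6]3[c:9]([cH:10]c(C4CC4)cc3)-[c:8]3[cH:1]cn[n:2]3[CH3:5])cc2)(=O)=O)n1` Start at the thiazole ring, whose carbon between sulfur and nitrogen holds the sulfonamide nitrogen. The sulfonyl group leads to a benzene ring, which carries a fluorine beside the ether oxygen O3. O3 links that ring to a second benzene ring at C6. Walking on around this ring, you pass a cyclopropyl group and reach C10, then C9, which sits between C10 and C6. C9 holds the pyrazole ring through C8, and the moving part is the bond C8-C9. The step is a biaryl-type turn through the plane. Of the four atoms beside the axis, N2 bears a methyl group, C1 bears a hydrogen, C6 bears an ether oxygen and C10 bears a hydrogen. Going through the plane brings N2 past C10 and C1 past C6. A neural network potential named OrbMol v2 yielded the geometries and energies.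

The forecaster, seeing only the drawing, first noted that the flat form being crossed was the better of the two flat arrangements, with the two large groups on opposite sides, the methyl meeting H10 and H1 meeting O3. The worse arrangement, methyl against oxygen, was judged to lie outside this passage. Conjugation between the rings was taken to favour flatness only modestly. The methyl against H10 was seen as the main penalty, much like that in an ortho-methyl biaryl, though softened by the way the pyrazole ring splays its substituents outward. H1 against O3 was read as a mild repulsion, partly offset by a weak attraction between the polarised ring hydrogen and the oxygen lone pairs, and the angles at C9 and C8 were expected to open while the rings bent a little. From all this the forecaster predicted a clearly twisted start, with the methyl and the ether oxygen both pushing the rings apart, and a moderate barrier, above that of a plain biaryl yet far from hindered.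

Now the calculation. At the start the twist of one ring against the other is about 55°, at the saddle point 0°, at the end about 55°. The guess for the twist at the start, 57°, lay about 2° too wide. The torsion angle N2-C8-C9-C6 is 180° at the saddle point. Two contacts deserve a look. Where N2 passes C10, the nearest approach is H5···H10 at 2.05 Å. Where C1 passes C6, the nearest approach is H1···O3 at 2.20 Å. The framework comes next. C8-C9 comes to 1.48 Å at the saddle point, against 1.47 Å at the start and 1.47 Å at the end. The angle C8-C9-C10 reads 123° at the saddle, against 121° at the start and 121° at the end. The potential mimics ωB97M-V/def2-TZVPD. On to the energy, then. Barriers count from the starting form, as gas-phase electronic energy. The turn costs a 5.1 kcal/mol barrier. One initial conformer underlies the barrier. The guess of 5.5 kcal/mol for the barrier turned out 0.4 kcal/mol too high. The end minus the start comes to 0.0 kcal/mol, and the two count as level. Only this passage was computed, not the one that brings N2 past C6.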